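`C/[N+:5]([CH2-:3])=[CH:9]/c1ccc(F)cc1.C[CH:4]=[CH2:7]>>C[N:5]1[CH2:3][CH2:7][C@@H:4](C)[C@H:9]1c1ccc(F)cc1`

`C/[N+:5]([CH2-:3])=[CH:9]/[C:2](C)=O.C[CH:4]=[CH2:7]>>C[N:5]1[CH2:3][CH2:7][C@@H:4](C)[C@H:9]1[C:2](C)=O`

The two reactions drawn here belong to one class: read from left to right, each is a 1,3-dipolar cycloaddition of an azomethine ylide to an alkene.

What stays the same in both: the alkene is propene, with C4 carrying the methyl group and C7 as its terminal methylene, and the ylide keeps one core, with a methyl group on N5, a formal plus charge on N5, a formal minus charge on C3, and a double bond from N5 to C9. Two bonds form, C9-C4 and C3-C7. No bond breaks outright: C4-C7 drops to a single bond, and the double bond between N5 and C9 is drawn single in both products. The one change is the group on C9. In the 4-fluorophenyl member it is a benzene ring with fluorine para to C9. In the acetyl member it is an acetyl group, bonded to C9 through its carbonyl carbon C2, which also carries a methyl group and the oxygen. Either way the group sits directly on a reacting atom: C9 is one end of the new bond C9-C4. Each product is a saturated five-membered ring of N5, C3, C7, C4 and C9, uncharged, with a methyl group on N5, a methyl group on C4, and the varied group on C9.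

Every barrier below is an electronic energy in the gas phase; the energies at both levels rest on the geometries optimised at B3LYP-D3(BJ)/def2-SVP; two barriers that lie 1.0 kcal/mol or less apart count as too close to call; both members' barriers are counted from the separated molecules.

For the 4-fluorophenyl member the barrier at M06-2X/def2-TZVP is 3.0 kcal/mol, for the acetyl member it is 5.6 kcal/mol, a gap of 2.6 kcal/mol with the 4-fluorophenyl member as the lower.

The 4-fluorophenyl member comes to a barrier of 2.7 kcal/mol at ωB97M-V/def2-TZVP, the acetyl member to one of 6.0 kcal/mol; the gap is 3.3 kcal/mol, and the lower barrier is the 4-fluorophenyl member's.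

With the change of level the 4-fluorophenyl member's barrier moves by -0.3 kcal/mol and the acetyl member's by +0.4 kcal/mol; the gap, the acetyl member's barrier less the 4-fluorophenyl member's, goes from +2.6 kcal/mol to +3.3 kcal/mol: a move of 0.7 kcal/mol.

For the 128 pairs counted in this class, which 141 reactions make up, a barrier's move has a median size of 0.2 kcal/mol, a gap's move one of 0.2 kcal/mol, and eight of ten gaps move by no more than 0.4 kcal/mol; among the 89 pairs with a called gap at M06-2X/def2-TZVP the order is the same at ωB97M-V/def2-TZVP for 85, the other way round for none and too close to call for 4; this pair is among those counted.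

For a further pair of this class, take the gap at M06-2X/def2-TZVP as the estimate of the gap at ωB97M-V/def2-TZVP, usually to within 0.4 kcal/mol; the barriers themselves move no further in this class: 0.2 kcal/mol in the median against 0.2 kcal/mol; the 0.4 kcal/mol comes from the spread of the gaps' moves and says nothing of the error of either level.

For this pair the gap's move is 0.7 kcal/mol: beyond the 0.4 kcal/mol that covers eight cases of ten; the order of the two holds, with the 4-fluorophenyl member the lower at M06-2X/def2-TZVP as at ωB97M-V/def2-TZVP.

How often such an estimate holds was counted on some computed cases of the class; for further cases it may hold less often.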